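What sits on the reacting atoms has to be settled first, from the drawing alone: `C/[CH:6]=[CH:2]/[CH:1]=[CH:5]/Cl.C1COC([CH:8]=[O:4])O1>>C[C@@H:6]1[CH:2]=[CH:1][C@H:5](Cl)[O:4][C@H:8]1C1OCCO1`. C5 carries the chlorine and C6 carries a methyl group. C8 is the aldehyde carbon, double-bonded to O4, and it carries the dioxolane ring. Which bonds must change? C6-C8 and C5-O4 form. C2-C1 rises to a double bond, while C6-C2, C1-C5 and C8-O4 each drop to a single bond. At the exo transition state the reacting atoms form a ring of six atoms.

The step drawn here, read from left to right, is a hetero-Diels-Alder reaction of a diene with a heterodienophile.

What could be asked of these structures before any calculation? The forecaster reasoned that an aldehyde with no Lewis acid and no electron-poor carbonyl would be a poor partner for this diene. The forecaster thought the chlorine would lower the energy levels of the diene with little donation, and that the methyl group would donate only weakly. The forecaster reasoned that trading a carbon-carbon pi bond and a carbon-oxygen pi bond for two new single bonds should release energy, and that the release should be smaller than in an all-carbon case because the carbonyl pi bond is strong.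

What has to be fixed before any barrier is quoted? The setting, unless another is named: electronic energy, ωB97M-V/def2-TZVP//B3LYP-D3(BJ)/def2-SVP, the gas phase, with a barrier measured from the separated molecules. The saddle point stands at a barrier of 19.5 kcal/mol at ωB97M-V/def2-TZVP//B3LYP-D3(BJ)/def2-SVP in the gas phase, in electronic energy, above the separated molecules. The blind forecast of 28.0 kcal/mol for the barrier in electronic energy above the separated molecules at ωB97M-V/def2-TZVP//B3LYP-D3(BJ)/def2-SVP in the gas phase came out 8.5 kcal/mol too high.

Is that the barrier, though? It depends on the kind of energy. With zero-point energy included, the calculation has a barrier of 21.9 kcal/mol at ωB97M-V/def2-TZVP//B3LYP-D3(BJ)/def2-SVP in the gas phase, in electronic energy with zero-point energy, above the separated molecules. Enthalpy brings a barrier of 20.8 kcal/mol at ωB97M-V/def2-TZVP//B3LYP-D3(BJ)/def2-SVP in the gas phase, in enthalpy, above the separated molecules. The harmonic treatment of free energy comes to a barrier of 36.4 kcal/mol at ωB97M-V/def2-TZVP//B3LYP-D3(BJ)/def2-SVP in the gas phase, in free energy (harmonic, 1 atm), above the separated molecules.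

What do the soft vibrations do to that figure? The treatment of low modes after Grimme gives each vibration an entropy between that of a harmonic oscillator and that of a free rotor, closer to the rotor the softer the vibration, while zero-point energy and enthalpy stay harmonic. This treatment yields a barrier of 36.6 kcal/mol at ωB97M-V/def2-TZVP//B3LYP-D3(BJ)/def2-SVP in the gas phase, in free energy (low modes after Grimme, 1 atm), above the separated molecules.

The standard state is still open. The harmonic treatment, on the other standard state, comes to a barrier of 34.5 kcal/mol at ωB97M-V/def2-TZVP//B3LYP-D3(BJ)/def2-SVP in the gas phase, in free energy (harmonic, 1 M), above the separated molecules. With the low modes after Grimme, the same state brings a barrier of 34.7 kcal/mol at ωB97M-V/def2-TZVP//B3LYP-D3(BJ)/def2-SVP in the gas phase, in free energy (low modes after Grimme, 1 M), above the separated molecules.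

What about the method itself? Keeping the geometries, level after level on the same structures (the saddle point and the minima on both sides, from B3LYP-D3(BJ)/def2-SVP), the barrier in electronic energy above the separated molecules in the gas phase reads 13.0 kcal/mol at B3LYP-D3(BJ)/def2-SVP, 13.4 kcal/mol at B3LYP-D3(BJ)/6-31G(d), 17.0 kcal/mol at ωB97X-D/def2-SVP, 22.1 kcal/mol at ωB97X-D/def2-TZVP and 19.5 kcal/mol at ωB97M-V/def2-TZVP. How far does each method stand from the one that made the geometry? Pair by pair, set against B3LYP-D3(BJ)/def2-SVP, B3LYP-D3(BJ)/6-31G(d)//B3LYP-D3(BJ)/def2-SVP moves the barrier, counted from the separated molecules, by 0.4 kcal/mol: the two values count as about the same; both barriers are in electronic energy in the gas phase. Next, set against B3LYP-D3(BJ)/def2-SVP, ωB97X-D/def2-SVP//B3LYP-D3(BJ)/def2-SVP raises the barrier, counted from the separated molecules, by 4.0 kcal/mol; both barriers are in electronic energy in the gas phase. And finally, set against B3LYP-D3(BJ)/def2-SVP, ωB97X-D/def2-TZVP//B3LYP-D3(BJ)/def2-SVP raises the barrier, counted from the separated molecules, by 9.1 kcal/mol; both barriers are in electronic energy in the gas phase.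

Where does the step lead? The path ends with a -25.3 kcal/mol reaction energy at ωB97M-V/def2-TZVP//B3LYP-D3(BJ)/def2-SVP in the gas phase, in electronic energy, between the minima at the two ends of the path. The geometry's own method has a -21.2 kcal/mol reaction energy at B3LYP-D3(BJ)/def2-SVP in the gas phase, in electronic energy, between the minima at the two ends of the path. The step also shows a -35.2 kcal/mol reaction energy at ωB97M-V/def2-TZVP//B3LYP-D3(BJ)/def2-SVP in the gas phase, in electronic energy, between the separate, relaxed molecules of the two sides. The blind forecast of -16.0 kcal/mol for the reaction energy in electronic energy between the separate, relaxed molecules of the two sides at ωB97M-V/def2-TZVP//B3LYP-D3(BJ)/def2-SVP in the gas phase came out 19.2 kcal/mol too high.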